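`COC[C:1]1=[CH:4][CH2:7][S:2](=O)(=O)[C@H:5]1C`

What sits where in the reactant? Its ring has five members, four carbons and one sulfur, and the sulfur bears two oxygens. On one side of S2 stands C7, an unsubstituted methylene. On the other side stands C5, which carries a methyl group. C5 is bonded to C1, which bears the methoxymethyl group, and C1 is joined by the drawn double bond to C4, which links back to C7. The reaction as drawn is `COC[C:1]1=[CH:4][CH2:7][S:2](=O)(=O)[C@H:5]1C>>COC/[C:1]([CH:4]=[CH2:7])=[CH:5]/C.O=[S:2]=O`.

As drawn, from left to right, this step is a cheletropic loss of sulfur dioxide from a 3-sulfolene to a diene.

The drawing also settles what has to change. C7-S2 breaks and C5-S2 breaks; C7-C4 rises to a double bond, C1-C5 rises to a double bond, and C4-C1 drops to a single bond. That list names what is lost and gained. It is silent on when each change happens and on what the whole event costs, and those are the things a sceptic wants to know.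

What could be said from the structures alone? The forecaster reasoned that the sulfur with its two oxygens would leave in one motion. It expected a single transition state with no hidden intermediate. The forecaster argued that the two breaking bonds would differ all the same. It reasoned that the bond to C5 would be weaker than the bond to C7, and that the methyl group would stabilise the radical-like character developing at C5. It expected C5-S2 to change before C7-S2. The methoxymethyl group on C1 was thought to have a mild effect that should leave this sequence alone. The forecaster pictured the transition state as sitting centrally between reactant and product. It reasoned that the barrier would be paid for by two stretching bonds, since the diene and the free sulfur dioxide would give nothing back until the stretching had gone some way.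

Each of those claims can be put to the test, and the test needs a common footing. The level is B3LYP-D3(BJ)/def2-SVP in the gas phase and the energies are given in electronic energy, unless something else is named; a barrier is counted from the minimum at the reactant end of the path. By bond order is meant the Wiberg bond order in the IAO basis.

The first thing to ask is how many stages the path has. The blind forecast that the path would run in one stage holds: the path runs in one stage.

Where on that path does the transition state stand? The transition state comes at 53% of the stretch of the path in which the bonds change. On its position, the blind forecast that the transition state would be central holds: judged by how far the bond changes have come, the transition state is central.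

A position alone gives no picture of the atoms, so take the two bonds to S2 and ask how long each one is close to the summit. 50% into the stretch of the path in which the bonds change, the electronic energy at B3LYP-D3(BJ)/def2-SVP in the gas phase stands at 23.3 kcal/mol above the minimum at the reactant end of the path; C7-S2 is 2.36 Å long (bond order 0.34), C5-S2 is 2.32 Å long (0.36).

Those are lengths at one point of the path. The next question is the height of the summit itself, the number on which the cost of the whole event rests. The calculation gives a 23.5 kcal/mol barrier in electronic energy above the minimum at the reactant end of the path at B3LYP-D3(BJ)/def2-SVP in the gas phase. Beside it stands a 39.7 kcal/mol barrier in electronic energy above the minimum at the reactant end of the path at ωB97M-V/def2-TZVP//B3LYP-D3(BJ)/def2-SVP in the gas phase. The blind forecast of 33.0 kcal/mol for the barrier in electronic energy above the minimum at the reactant end of the path at B3LYP-D3(BJ)/def2-SVP in the gas phase came out 9.5 kcal/mol too high.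

That leaves the sequence of the two breaking bonds. What has to be known is where along the stretch each bond passes the middle of its own change. C7-S2 reaches half of its change at 46% of the stretch of the path in which the bonds change, and C5-S2 reaches half of its change at 46% of that stretch. At the summit the comparison is direct: C5-S2 and C7-S2 are about equally far along at the transition state. As to the sequence, the blind forecast that C5-S2 would change before C7-S2 along the path does not hold: along the path C7-S2 and C5-S2 change together.

What is left of the two bonds to S2 toward the close of the stretch? 97% into the stretch of the path in which the bonds change, the electronic energy at B3LYP-D3(BJ)/def2-SVP in the gas phase stands at 15.1 kcal/mol above the minimum at the reactant end of the path; C7-S2 is 2.80 Å long (bond order 0.07), C5-S2 is 2.79 Å long (0.07).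

The point at 97% of that stretch is not the path's end: its energy stands 11.4 kcal/mol above the minimum at the product end of the path. The path as a whole carries a 3.7 kcal/mol reaction energy in electronic energy between the minima at the two ends of the path at B3LYP-D3(BJ)/def2-SVP in the gas phase. B3LYP-D3(BJ)/def2-SVP puts this step's reaction energy too low: on the same geometries ωB97M-V/def2-TZVP gives +17.6 kcal/mol.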